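In `O=[c:3]1[o:6][c:1](-c2ccccc2)[n:9][n:2]1-c1ccc(Br)cc1>>O=[C:3]=[O:6].Brc1ccc([N-:2][N+:9]#[C:1]c2ccccc2)cc1` a phenyl group sits on C1, a para-bromophenyl group sits on N2, and a carbonyl oxygen sits on C3. As drawn, from left to right, this step is a loss of carbon dioxide from a 1,3,4-oxadiazol-2(3H)-one to a nitrile imine. The reactant `O=[c:3]1[o:6][c:1](-c2ccccc2)[n:9][n:2]1-c1ccc(Br)cc1` is a five-membered heterocycle with two carbons, two nitrogens and one oxygen in its ring. The ring runs from the carbonyl carbon C3 through O6 to C1, on to N9 and N2, and back to C3. C3 is bonded to three heteroatoms: the exocyclic oxygen, O6 and N2. C1 stands between O6 and N9, and the two ring nitrogens are neighbours that carry no hydrogen. Two ring bonds break, C1-O6 and N2-C3, and they share no atom. The ring is cut into a fragment of C3 and O6 and a fragment of C1, N9 and N2. The first fragment, with the exocyclic oxygen still on C3, is `O=[C:3]=[O:6]`, and C3-O6 rises to a double bond. The second fragment is the open chain `Brc1ccc([N-:2][N+:9]#[C:1]c2ccccc2)cc1`, with C1, N9 and N2 in a row. C1-N9, a double bond in the Kekulé drawing of the ring, is a triple bond in this chain. N9 bears a formal positive charge and N2 a formal negative charge, and the two cancel within the molecule. C1 has two neighbours in the chain, N9 and the phenyl carbon. N2 also has two, N9 and the bromophenyl carbon. One molecule gives two, and no bond forms between atoms that were apart in the reactant. The geometries are those optimised in the gas phase, and a solvent model enters by single-point energies on them; as its zero a barrier has the reactant at its lowest located minimum; all barriers rest on electronic energies from B3LYP-D3(BJ)/def2-SVP. This step has a barrier of 53.3 kcal/mol in the gas phase and one of 50.6 kcal/mol in a conductor-like polarizable continuum model of acetonitrile; that makes a shift of -2.7 kcal/mol. In the class as counted, 111 steps, the shift of the barrier has -4.0 kcal/mol as its median and -5.4 kcal/mol to -2.7 kcal/mol as the span of eight in ten; this step belongs to those counted and lies at the upper edge of that span. If a further step of this class is in question, to get the barrier in the conductor-like model of acetonitrile, take 4.0 kcal/mol off the one in the gas phase; the margin on that is 1.4 kcal/mol, the span's greatest distance from the median; that margin is on the change of medium alone. With this step's own numbers the rule reads 53.3 kcal/mol less 4.0 kcal/mol, or 49.3 kcal/mol; the calculation in the conductor-like model of acetonitrile gives 50.6 kcal/mol; the two lie 1.3 kcal/mol apart, inside the margin; without the 4.0 kcal/mol of the rule the gap is 2.7 kcal/mol.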